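In `C=CC[N+:5](=[CH2:2])[O-:1]` the reacting atoms O1, N5 and C2 stand in a row: N5 carries the formal positive charge and an allyl group, O1 the negative charge, and C2 is an unsubstituted methylene end. In the alkyne `FC(F)(F)[C:4]#[CH:3]` the two triple-bonded carbons differ in what they bear. C3 holds only a hydrogen. C4 holds the trifluoromethyl group.

The product `C=CC[N:5]1[CH2:2][CH:3]=[C:4](C(F)(F)F)[O:1]1` shows how the two molecules are joined. C2-C3 forms and O1-C4 forms, which closes a ring of five atoms as drawn, with the trifluoromethyl group on the carbon next to oxygen. C2-N5 drops to a single bond, and what was the triple bond between the alkyne carbons is drawn as a double bond in the ring. The allyl group on N5 stays outside these changes. At the saddle point the reacting atoms form a ring of five atoms.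

The geometries of this saddle point and of the minima on both sides were optimised at B3LYP-D3(BJ)/def2-SVP; the other two levels are single points on those geometries. What remains open is a matter of size. How high is the barrier of this step, and by how much does the number differ when the level is exchanged? A convention for the energies comes ahead of any of them: unless something else is named, an energy here is an electronic energy at B3LYP-D3(BJ)/def2-SVP in the gas phase, and a barrier is counted from the separated molecules.

The shifts are taken in turn, each against the level of the geometries. For the first of the other levels, set against B3LYP-D3(BJ)/def2-SVP, ωB97M-V/def2-TZVP//B3LYP-D3(BJ)/def2-SVP raises the barrier, counted from the separated molecules, by 4.4 kcal/mol, both in electronic energy in the gas phase. For the second, set against B3LYP-D3(BJ)/def2-SVP, ωB97X-D/6-311+G(d,p)//B3LYP-D3(BJ)/def2-SVP raises the barrier, counted from the separated molecules, by 5.0 kcal/mol, both in electronic energy in the gas phase.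

The barriers themselves come next, in the same order of levels: with the saddle point and the minima on both sides kept as optimised at B3LYP-D3(BJ)/def2-SVP, the barrier in electronic energy above the separated molecules in the gas phase comes to 3.2 kcal/mol at B3LYP-D3(BJ)/def2-SVP, 7.6 kcal/mol at ωB97M-V/def2-TZVP and 8.2 kcal/mol at ωB97X-D/6-311+G(d,p).

The reaction energies are a separate matter. At the geometry's own level the calculation finds a reaction energy in electronic energy between the separate, relaxed molecules of the two sides at B3LYP-D3(BJ)/def2-SVP in the gas phase that comes to -55.2 kcal/mol. The first single point yields a reaction energy in electronic energy between the separate, relaxed molecules of the two sides at ωB97M-V/def2-TZVP//B3LYP-D3(BJ)/def2-SVP in the gas phase that comes to -56.2 kcal/mol. The remaining single point has a reaction energy in electronic energy between the separate, relaxed molecules of the two sides at ωB97X-D/6-311+G(d,p)//B3LYP-D3(BJ)/def2-SVP in the gas phase that comes to -54.5 kcal/mol.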